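`[NH:1]=[CH2:4].C=[C:6]=[CH:8][CH2:9]O`

Six atoms make up the ring in which the bonds change at the saddle point: N1, C4, C6, C8, C9 and H9. The two molecules that meet are `[NH:1]=[CH2:4]` and `C=[C:6]=[CH:8][CH2:9]O`, and what leaves is `C=[C:6](/[CH:8]=[CH:9]\O)[CH2:4][NH2:1]`.

What has to happen, reading the drawn structures alone? C4-C6 forms and joins the two molecules. N1-H9 forms, and C9-H9 breaks, so the hydrogen passes from the carbon that bears the hydroxyl group to the nitrogen. C4-N1 drops to a single bond. C6-C8 drops to a single bond, and C9-C8 rises to a double bond. Each of the six ring atoms takes part in two of these changes.

What must be known before any height can be quoted? The starting point of the count, the kind of energy, the medium, and the level at which the structures were optimised: barriers are counted from the separated molecules; unless something else is named they are given in electronic energy, in the gas phase, at B3LYP-D3(BJ)/def2-SVP.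

That leaves open questions. The saddle point and the minima on both sides were optimised once, at that level. Three other levels were applied to those same structures as single points. How far does the barrier of this step differ from one level to another? In which direction does each differ?

Take the geometry's own functional without its added term as the starting comparison: set against B3LYP-D3(BJ)/def2-SVP, B3LYP/def2-SVP//B3LYP-D3(BJ)/def2-SVP raises the barrier, counted from the separated molecules, by 6.0 kcal/mol, both in electronic energy in the gas phase. Then comes a different functional with a different basis set: set against B3LYP-D3(BJ)/def2-SVP, M06-2X/def2-TZVP//B3LYP-D3(BJ)/def2-SVP raises the barrier, counted from the separated molecules, by 7.8 kcal/mol, both in electronic energy in the gas phase. For the remaining level the same question is put, and set against B3LYP-D3(BJ)/def2-SVP, ωB97M-V/def2-TZVP//B3LYP-D3(BJ)/def2-SVP raises the barrier, counted from the separated molecules, by 9.1 kcal/mol, both in electronic energy in the gas phase.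

How high, then, is the barrier itself in each case? In the calculation, keeping the structures of the saddle point and of the minima on both sides as B3LYP-D3(BJ)/def2-SVP gave them, the barrier in electronic energy above the separated molecules in the gas phase is 19.2 kcal/mol at B3LYP-D3(BJ)/def2-SVP, 25.2 kcal/mol at B3LYP/def2-SVP, 27.0 kcal/mol at M06-2X/def2-TZVP and 28.3 kcal/mol at ωB97M-V/def2-TZVP.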